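Which bonds have to be made and broken in `C[c:9]1[n:3][n:7][n:6](-c2ccco2)[n:1]1>>C[C:9]#[N+:1][N-:6]c1ccco1.[N:3]#[N:7]`, and how high is the barrier for that change?

As drawn, from left to right, this step is a loss of dinitrogen from a 2,5-disubstituted tetrazole to a nitrile imine.

Two bonds have to break, C9-N3 and N6-N7, and both lie in the ring. Read the reactant, `C[c:9]1[n:3][n:7][n:6](-c2ccco2)[n:1]1`, around that ring: it has five atoms, four nitrogens and one carbon, in the sequence C9, N3, N7, N6, N1 and back to C9. Cutting the ring at C9-N3 and at N6-N7 leaves two fragments, one made of N3 and N7, the other of C9, N1 and N6. As for bonds to be made, the drawing holds no pair of atoms that is newly joined: every pair bonded in the products is already bonded in the ring.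

Two atoms of the ring carry substituents. C9 carries a methyl group. N6 carries a furan ring, joined through the furan carbon next to the furan oxygen. N1, N3 and N7 carry no substituent at all. Both groups stay where they are, and the furan ring takes no part in the change of bonds as drawn.

The fragment of N3 and N7 departs as a separate molecule, dinitrogen, `[N:3]#[N:7]`, in which N7-N3 rises to a triple bond. The other fragment is the open chain `C[C:9]#[N+:1][N-:6]c1ccco1`. There C9-N1 rises to a triple bond, N1 bears a formal positive charge, and N6, still holding the furan ring, bears a formal negative charge.

The geometries come from B3LYP-D3(BJ)/def2-SVP; the barriers, electronic energies in the gas phase, count from the reactant at its lowest located minimum. Between B3LYP/def2-SVP and B3LYP-D3(BJ)/def2-SVP this step's barrier moves by -0.1 kcal/mol: from 33.4 kcal/mol to 33.3 kcal/mol. Over 125 steps of the class, computed alike, that change has a median of 0.0 kcal/mol; its middle eight tenths run from -0.5 kcal/mol to +0.2 kcal/mol: this step lies inside that span. The class's median move, 0.0 kcal/mol, is small: what counts on a next step of this class computed alike is the allowance: the barrier at B3LYP/def2-SVP with the median added came within 0.5 kcal/mol of the barrier at B3LYP-D3(BJ)/def2-SVP in eight of ten or more of these steps. For this step the sum is 33.4 kcal/mol and the barrier at B3LYP-D3(BJ)/def2-SVP 33.3 kcal/mol: 0.1 kcal/mol apart, within the allowance.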